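Which bonds have to go and which have to be made in `CO[C@@H:2]1[CH:4]=[N:7][CH2:5]1>>CO/[CH:2]=[CH:4]/[N:7]=[CH2:5]`? C2-C5 breaks. C2-C4 rises to a double bond, N7-C5 rises to a double bond, and C4-N7 drops to a single bond. We start from a ring of four atoms with the methoxy group on C2, and we finish with an open chain. As drawn, from left to right, this step is a four-electron ring opening of a 1-azetine.

Let us put three questions on the board. How high is the barrier? What happens to that number as we move from one kind of energy to the next? And from where do we count it?

Before we write any number, we agree on this: unless something else is named, an energy here is an electronic energy at ωB97M-V/def2-TZVP on geometries from B3LYP-D3(BJ)/def2-SVP in the gas phase, and a barrier is counted from the reactant at its lowest located minimum. We begin with the bare electronic energy, and for the saddle point we have a 29.0 kcal/mol barrier in electronic energy above the reactant at its lowest located minimum at ωB97M-V/def2-TZVP//B3LYP-D3(BJ)/def2-SVP in the gas phase. Next we add the zero-point energy, which brings us to a 27.5 kcal/mol barrier in electronic energy with zero-point energy above the reactant at its lowest located minimum at ωB97M-V/def2-TZVP//B3LYP-D3(BJ)/def2-SVP in the gas phase. Seen as a shift, going from electronic energy to electronic energy with zero-point energy at B3LYP-D3(BJ)/def2-SVP in the gas phase lowers the barrier, counted from the reactant at its lowest located minimum, by 1.4 kcal/mol. With enthalpy on the board we write a 27.5 kcal/mol barrier in enthalpy above the reactant at its lowest located minimum at ωB97M-V/def2-TZVP//B3LYP-D3(BJ)/def2-SVP in the gas phase. Free energy is our next line, and here the calculation gives a 27.5 kcal/mol barrier in free energy (harmonic, 1 atm) above the reactant at its lowest located minimum at ωB97M-V/def2-TZVP//B3LYP-D3(BJ)/def2-SVP in the gas phase.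

The treatment of low modes after Grimme gives each vibration an entropy between that of a harmonic oscillator and that of a free rotor, closer to the rotor the softer the vibration, while zero-point energy and enthalpy stay harmonic. With this treatment we write a 27.5 kcal/mol barrier in free energy (low modes after Grimme, 1 atm) above the reactant at its lowest located minimum at ωB97M-V/def2-TZVP//B3LYP-D3(BJ)/def2-SVP in the gas phase. One more choice remains, the standard state. Moving the harmonic free energy to the other standard state, we have a 27.5 kcal/mol barrier in free energy (harmonic, 1 M) above the reactant at its lowest located minimum at ωB97M-V/def2-TZVP//B3LYP-D3(BJ)/def2-SVP in the gas phase. The low-mode treatment at that standard state comes to a 27.5 kcal/mol barrier in free energy (low modes after Grimme, 1 M) above the reactant at its lowest located minimum at ωB97M-V/def2-TZVP//B3LYP-D3(BJ)/def2-SVP in the gas phase.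

Now the starting point. Only one molecule goes in, so the count begins at that molecule. The path also has a starting point of its own, the minimum at its reactant end. Here we write a 28.2 kcal/mol barrier in electronic energy above the minimum at the reactant end of the path at ωB97M-V/def2-TZVP//B3LYP-D3(BJ)/def2-SVP in the gas phase.

Where does the step lead? We get a reaction energy of -6.1 kcal/mol in electronic energy between the minima at the two ends of the path at ωB97M-V/def2-TZVP//B3LYP-D3(BJ)/def2-SVP in the gas phase. We also get a reaction energy of -11.7 kcal/mol in electronic energy between the minima at the two ends of the path at B3LYP-D3(BJ)/def2-SVP in the gas phase.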